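`N#[C:4][NH:2]/[C:3](N)=[N:9]/N`

Let me trace the ring in which the bonds change. At the saddle point the reacting atoms form a ring of four: N2, C3, N9 and C4. I start from `N#[C:4][NH:2]/[C:3](N)=[N:9]/N`. The cyano carbon C4 hangs on N2, which also carries a hydrogen. N2 is joined to C3. C3 is doubly bonded to N9, and N9 bears an amino group. A second amino group sits on C3 and stays where it is.

Now the product, `[H]/[N:2]=[C:3](\N)[N:9](N)[C:4]#N`. The cyano group stands on N9 there. So the step is a shift of the cyano group from one nitrogen to the other, across C3. N9-C4 forms. N2-C4 breaks. N2-C3 rises to a double bond. C3-N9 drops to a single bond. One bond forms, one bond breaks, and the double bond changes sides. I commit to that.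

The saddle point and the minima on both sides of it were optimised at B3LYP-D3(BJ)/def2-SVP. Every other level is a single point on those geometries. What does the move to each of the other levels do to the barrier? How high is the barrier at each of them?

I need a convention for the energies: what follows is electronic energy at B3LYP-D3(BJ)/def2-SVP in the gas phase wherever nothing else is named, with each barrier counted from the minimum at the reactant end of the path.

Shifts come before heights. I take the level with the same basis set to begin with: going from B3LYP-D3(BJ)/def2-SVP to B3LYP/def2-SVP//B3LYP-D3(BJ)/def2-SVP, in electronic energy in the gas phase, moves the barrier, counted from the minimum at the reactant end of the path, by 0.1 kcal/mol, which counts as about the same. Then the level with the other basis set: going from B3LYP-D3(BJ)/def2-SVP to ωB97M-V/def2-TZVP//B3LYP-D3(BJ)/def2-SVP, in electronic energy in the gas phase, raises the barrier, counted from the minimum at the reactant end of the path, by 1.1 kcal/mol.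

Now the heights themselves, in that order of levels. For the cyano shift the calculation finds that on the geometries optimised at B3LYP-D3(BJ)/def2-SVP, the saddle point's and those of the minima on both sides, the barrier in electronic energy above the minimum at the reactant end of the path in the gas phase comes to 38.7 kcal/mol at B3LYP-D3(BJ)/def2-SVP, 38.8 kcal/mol at B3LYP/def2-SVP and 39.8 kcal/mol at ωB97M-V/def2-TZVP.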